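`FC(F)(F)[C:7]#[N+:4][O-:5].C/[CH:9]=[N:2]/C>>C[C@@H:9]1[O:5][N:4]=[C:7](C(F)(F)F)[N:2]1C`

`[CH:7]#[N+:4][O-:5].C/[CH:9]=[N:2]/C>>C[C@@H:9]1[O:5][N:4]=[CH:7][N:2]1C`

One class holds both reactions shown: taken from left to right as drawn, either one is a 1,3-dipolar cycloaddition of a nitrile oxide to an imine.

One group separates the two reactions: C7 of the nitrile oxide bears a trifluoromethyl group in the trifluoromethyl member and a hydrogen atom in the hydrogen member. The left-hand side of each reaction holds two separate molecules. One is the nitrile oxide, with C7, N4 and O5 in a row, a formal positive charge on N4 and a formal negative charge on O5. The other is the imine, with a double bond between N2 and C9 and a methyl group on each of these two atoms. The right-hand side of each reaction holds one molecule, a five-membered ring running from O5 through N4, C7, N2 and C9 back to O5. In both members, the right-hand side has two new bonds, C7-N2 and O5-C9. No bond between labelled atoms is gone. C7-N4, drawn triple on the left, is drawn double on the right; N2-C9 drops to a single bond; the formal charges on N4 and O5 are gone. The changed group stands directly on C7 on both sides, an atom whose bonds change: at the carbon end of the nitrile oxide on the left, and on the ring carbon between N4 and N2 on the right.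

Reactants and products keep the structures optimised at B3LYP-D3(BJ)/def2-SVP, at whichever level their energy is computed; what is compared throughout is the electronic reaction energy in the gas phase; reaction energies are ranked with their signs, the more negative being the lower, and not ranked at 1.0 kcal/mol or less apart; one definition serves both members: right-hand side less left-hand side, taken between the separate, relaxed molecules of the two sides.

Taken at B3LYP-D3(BJ)/def2-SVP, the reaction energy is -45.6 kcal/mol in the trifluoromethyl member's case and -40.4 kcal/mol in the hydrogen member's: the trifluoromethyl member is lower in reaction energy by 5.2 kcal/mol.

For the reaction energy at ωB97M-V/def2-TZVP the calculation returns -50.9 kcal/mol for the trifluoromethyl member and -45.1 kcal/mol for the hydrogen member; the two differ by 5.8 kcal/mol, with the trifluoromethyl member the lower.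

The difference, the hydrogen member's reaction energy less the trifluoromethyl member's, is what a formal exchange would cost or give: the hydrogen member's reaction forwards together with the trifluoromethyl member's backwards.

Putting ωB97M-V/def2-TZVP in place of B3LYP-D3(BJ)/def2-SVP shifts the trifluoromethyl member's reaction energy by -5.3 kcal/mol and the hydrogen member's by -4.7 kcal/mol; the difference was +5.2 kcal/mol and becomes +5.8 kcal/mol: a change of 0.6 kcal/mol.

The count for this class covers 79 pairs built from 66 reactions: by size, reaction energies shift by 4.7 kcal/mol in the median and differences change by 0.7 kcal/mol; eight in ten differences change by no more than 1.3 kcal/mol; a lower member is named at B3LYP-D3(BJ)/def2-SVP in 66 pairs; at ωB97M-V/def2-TZVP that member stays lower in 58, gives way in none, and the call is too close in 8; that count includes this pair.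

If a further pair from the class is to be judged, the difference at B3LYP-D3(BJ)/def2-SVP is kept as the estimate at ωB97M-V/def2-TZVP, with 1.3 kcal/mol either way covering eight cases out of ten; the ranking is kept in 58 of 66 ranked pairs; for a single reaction energy the median shift is 4.7 kcal/mol, two times the difference's 0.7 kcal/mol or more; whether either level is right in itself, these counts do not say.

In this pair the difference changes by 0.6 kcal/mol, within the rule's 1.3 kcal/mol; the ranking is the same both times: the trifluoromethyl member lies lower at B3LYP-D3(BJ)/def2-SVP and at ωB97M-V/def2-TZVP.

How often such an estimate holds was counted on some computed cases of the class; for further cases it may hold less often.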